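`CC(=O)OC[C@:1]1(C(F)(F)F)[CH2:2][C:4](=O)[O:8]1>>CC(=O)OC[C:1](C(F)(F)F)=[O:8].O=[C:4]=[CH2:2]`

`O=C(C(F)(F)F)[C@:1]1(C(F)(F)F)[CH2:2][C:4](=O)[O:8]1>>O=[C:4]=[CH2:2].O=C(C(F)(F)F)[C:1](C(F)(F)F)=[O:8]`

Each of the two reactions drawn here, read from left to right, is a [2+2] cycloreversion of a beta-lactone to a ketene and a carbonyl compound.

The acetoxymethyl member and the trifluoroacetyl member share one reacting core: a four-membered ring of C1, C2, C4 and O8. C2 is a methylene carbon, C4 is a carbonyl carbon with its carbonyl oxygen outside the ring, and O8 is the ring oxygen, bonded to C4 and to C1. C1 carries no hydrogen; its two bonds outside the ring go to a trifluoromethyl group, present in both members, and to the group that varies.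

In both reactions two bonds break, C2-C1 and O8-C4, and the ring comes apart into two molecules. C2-C4 rises to a double bond, and C1-O8 rises to a double bond.

The one group that is changed sits on C1, which is itself a reacting atom. In the acetoxymethyl member, C1 is joined to a methylene carbon, and that carbon carries the oxygen of an acetate ester. In the trifluoroacetyl member, C1 is joined to a ketone carbonyl carbon, and that carbon carries a second trifluoromethyl group.

C2, C4 and the carbonyl oxygen on C4 make up ketene in both reactions. C1 and O8 become the carbonyl group of the other product. The acetoxymethyl member gives a trifluoromethyl ketone bearing the acetoxymethyl group, and the trifluoroacetyl member gives a diketone with two adjacent carbonyl groups, each bearing a trifluoromethyl group.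

No structure is optimised anew for the other kind of energy: geometries and harmonic frequencies are those of B3LYP-D3(BJ)/def2-SVP; two barriers that lie 1.0 kcal/mol or less apart count as too close to call; the zero of both barriers is the reactant at its lowest located minimum; the barriers are told at B3LYP-D3(BJ)/def2-SVP, in the gas phase, all of them; a free energy here means 298.15 K and an ideal gas at 1 atm for every molecule.

In electronic energy one finds a barrier of 54.5 kcal/mol for the acetoxymethyl member and of 52.6 kcal/mol for the trifluoroacetyl member; the gap is 1.9 kcal/mol, and the lower barrier is the trifluoroacetyl member's.

In free energy, the acetoxymethyl member has a barrier of 51.0 kcal/mol and the trifluoroacetyl member one of 48.8 kcal/mol; the trifluoroacetyl member's is the lower by 2.2 kcal/mol.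

The acetoxymethyl member's barrier moves by -3.5 kcal/mol from electronic energy to free energy, the trifluoroacetyl member's by -3.8 kcal/mol; with its sign, as the trifluoroacetyl member's barrier less the acetoxymethyl member's, the gap reads -1.9 kcal/mol and then -2.2 kcal/mol: a move of 0.3 kcal/mol.

For the 170 pairs counted in this class, which 138 reactions make up, the same change of the kind of energy moves a barrier by 3.4 kcal/mol in the median and a pair's gap by 0.5 kcal/mol, sizes without sign; eight of ten gaps move by 0.8 kcal/mol or less; 129 of the pairs have a gap that is called in electronic energy: in free energy the order is kept in 115 of these, turned round in none and too close to call in 14; the count holds this pair too.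

Should a further pair of this class come up, what the gap is in electronic energy serves as the estimate in free energy, and 0.8 kcal/mol is what eight of ten keep within; a single barrier is another matter: its median move, 3.4 kcal/mol, is at least twice the gap's, 0.5 kcal/mol; none of these numbers says how accurate the harmonic treatment is.

For this pair the gap's move is 0.3 kcal/mol: within the 0.8 kcal/mol of eight in ten; the order of the two holds, with the trifluoroacetyl member the lower in electronic energy as in free energy.

How often such an estimate holds was counted on some computed cases of the class; for further cases it may hold less often.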